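`COC(OC)[C:3]1=[CH:1][CH:2]=[CH:4][CH2:9][S:7]1`

C3 carries the dimethoxymethyl group, a saturated carbon with two methoxy groups, and it is bonded to S7 in the ring. The other neighbour of S7 is C9, a methylene carbon bonded to C4. The ring as drawn has six members, one of them sulfur. Double bonds are drawn at C1-C3 and C4-C2.

The step as drawn is `COC(OC)[C:3]1=[CH:1][CH:2]=[CH:4][CH2:9][S:7]1>>COC(OC)[C:3](/[CH:1]=[CH:2]\[CH:4]=[CH2:9])=[S:7]`. The step drawn here, read from left to right, is a six-electron ring opening of a 2H-thiopyran, in which the bond from sulfur to the saturated ring carbon breaks, to an open-chain thiocarbonyl compound with a cis middle double bond.

Which bonds have to change? S7-C9 breaks. S7-C3, C9-C4 and C2-C1 each rise to a double bond. C4-C2 and C1-C3 each drop to a single bond.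

What should the step cost? The forecaster reasoned that a carbon-sulfur double bond would be weak. It concluded that the open form would be less stable than the ring and that the step would be uphill. The barrier should reflect that uphill formation of the thiocarbonyl. The ease of stretching the carbon-sulfur bond should offset part of it.

Where should the transition state sit, and in how many stages should the path run? The forecaster inferred that this uphill step would have a transition state resembling the product. S7-C9 should be stretched there and the new diene should be nearly formed. The forecaster assumed that the electron reorganization would be coupled to the bond breaking, and it expected one stage with no intermediate.

From here on, the level is B3LYP-D3(BJ)/def2-SVP in the gas phase, the energies are given in electronic energy and a barrier is counted from the minimum at the reactant end of the path, unless something else is named. Bond orders are Wiberg bond orders in the IAO basis.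

Where does the transition state lie? The transition state is reached at 70% of the stretch of the path in which the bonds change. For the atoms S7 and C9, once 70% of the stretch of the path in which the bonds change lies behind, the electronic energy at B3LYP-D3(BJ)/def2-SVP in the gas phase has come to 27.5 kcal/mol above the minimum at the reactant end of the path; S7-C9 measures 2.61 Å (bond order 0.32). The blind forecast that the transition state would be late holds: early or late is judged here by the bond order: the breaking bond has come 74% of its way at the transition state (early under 40%, late over 60%), which makes it late; the place on the way, in per cent of the stretch, is a second measure.

How high is the saddle point? The calculation gives a 35.4 kcal/mol barrier in electronic energy above the minimum at the reactant end of the path at ωB97M-V/def2-TZVP//B3LYP-D3(BJ)/def2-SVP in the gas phase. Beside it stands a 27.5 kcal/mol barrier in electronic energy above the minimum at the reactant end of the path at B3LYP-D3(BJ)/def2-SVP in the gas phase. The blind forecast of 31.0 kcal/mol for the barrier in electronic energy above the minimum at the reactant end of the path at B3LYP-D3(BJ)/def2-SVP in the gas phase lies 3.5 kcal/mol over the calculated value.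

How many stages does the path have? The blind forecast that the path would run in one stage holds: the path has a single stage.

Then, for S7 and C9, once 100% of the stretch of the path in which the bonds change lies behind, the electronic energy at B3LYP-D3(BJ)/def2-SVP in the gas phase has come to 25.9 kcal/mol above the minimum at the reactant end of the path; S7-C9 measures 2.87 Å (bond order 0.13). The point at 100% of that stretch is not the path's end: its energy stands 3.1 kcal/mol above the minimum at the product end of the path. The calculation arrives at a reaction energy of 22.8 kcal/mol in electronic energy between the minima at the two ends of the path at B3LYP-D3(BJ)/def2-SVP in the gas phase.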